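A: The step is `O=[c:5]1[o:1][n:6][c:3](-[c:7]2ccc(-c3cccnc3)nc2)[o:4]1>>O=[C:5]=[O:1].c1cncc(-c2cc[c:7]([N:6]=[C:3]=[O:4])cn2)c1`. One bond has to be made, C7-N6, and three have to break: C7-C3, N6-O1 and C5-O4.

B: Where do those atoms stand in the reactant, `O=c1onc(-c2ccc(-c3cccnc3)nc2)o1`?

A: The reactant holds a five-membered ring. O1 and O4 flank C5, N6 stands on O1, and C3 links N6 to O4. C5 carries a carbonyl oxygen outside the ring, which bears no label. C7 is a carbon of a six-membered ring with one nitrogen and hangs on C3.

B: Start with the fragment that leaves. Which atoms go?

A: C5, O1 and the unlabelled oxygen. Cut N6-O1 and C5-O4 and those three atoms stand alone as carbon dioxide, `O=[C:5]=[O:1]`. O1-C5 rises to a double bond in it.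

B: That leaves N6, C3 and O4 as an open chain. What becomes of them?

A: N6 stays doubly bonded to C3, and C3-O4 rises to a double bond. The chain is now the isocyanate group of `O=C=Nc1ccc(-c2cccnc2)nc1`.

B: C3 has two double bonds there, with no free valence for the six-membered ring. Where has C7 gone?

A: To N6. C7-C3 breaks and C7-N6 forms, so the six-membered ring passes from C3 to the neighbouring N6. In the product N6 holds C7 and C3, and its old partner O1 has left with C5.

B: And the rest of the molecule?

A: The six-membered ring keeps its nitrogen and a second ring of the same kind, attached at the carbon next to that nitrogen. No bond of the second ring changes.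

B: The whole change runs across one saddle point, with a minimum on each side. How high is it?

A: Energies are electronic, at B3LYP-D3(BJ)/def2-SVP; the barrier is counted from the minimum at the reactant end of the path; each number in a solvent rests on single points at the gas-phase geometries and is set against the gas phase; 0.5 kcal/mol or less counts as about the same. The calculation gives the step a barrier of 41.7 kcal/mol in the gas phase.

B: The conductor-like model leaves the barrier unchanged to the tenth of a kcal/mol in acetonitrile and leaves it unchanged to the tenth of a kcal/mol in toluene: both count as about the same as in the gas phase.

A: SMD lowers the barrier by 0.2 kcal/mol in acetonitrile and leaves it unchanged to the tenth of a kcal/mol in toluene: both count as about the same as in the gas phase.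

B: The conductor-like model and SMD lie within 0.5 kcal/mol of each other in the barrier, for each solvent.

A: By charge is meant the IAO charge. The labelled atoms are C5, O1, N6, C3 and O4 of the reactant's ring and C7, the carbon that hangs on C3; at them C7-N6 forms, C7-C3, N6-O1 and C5-O4 break, and C3-O4 and O1-C5 rise to double bonds.

B: Signs aside, the labelled atoms bear 0.36 e more charge at the transition state than at the reactant end of the path. Of every 100 steps computed alike whose labelled atoms bear over 0.10 e more charge, signs aside, at the transition state, acetonitrile in the conductor-like model lowers the barrier in 62, leaves it about the same in 21 and raises it in 17: this step is one of the 21 with about the same barrier; in SMD acetonitrile leaves this step's barrier about the same.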